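The reaction as drawn is `C[c:3]1nc[cH:1][n:7][n:5]1.CC[C:6]#[CH:2]>>CC[c:6]1[c:3](C)nc[cH:1][cH:2]1.[N:7]#[N:5]`: in the triazine, a methyl group sits on C3, which lies between N5 and a further ring nitrogen, and a hydrogen sits on C1, which is bonded to N7 and to a further ring carbon; in the alkyne, an ethyl group sits on C6 and a hydrogen on C2. The step drawn here, read from left to right, is a Diels-Alder reaction of a triazine or pyridazine with an alkyne in which dinitrogen leaves in the same kinetic step. From the saddle point the path followed at this level leads down to the aromatic ring and dinitrogen and passes the bicyclic adduct's geometry without stopping at a minimum. The triazine is a six-membered ring holding three nitrogen atoms. N5 and N7 are neighbours in that ring and link C3 to C1. The alkyne is a terminal one, with its triple bond between C6 and C2. Two bonds form: C3-C6 joins the carbon bearing the methyl group to the carbon bearing the ethyl group, and C1-C2 joins the two carbons bearing hydrogen. Two bonds break, C3-N5 and N7-C1, and this releases N5 and N7 as dinitrogen. The new ring is a pyridine, with C6 and C2 as its two new members and the ethyl and methyl groups on neighbouring carbons. Gas phase, electronic energies, barriers from the separated molecules; the geometries come from B3LYP-D3(BJ)/def2-SVP. Between B3LYP/def2-SVP and B3LYP-D3(BJ)/def2-SVP this step's barrier moves by -8.8 kcal/mol: from 29.9 kcal/mol to 21.1 kcal/mol. Its class, 296 steps computed alike, has a median of -10.0 kcal/mol for that change, with eight of ten from -11.9 kcal/mol to -8.5 kcal/mol: this step lies inside that span. What carries over to a next step computed alike is the barrier at B3LYP/def2-SVP plus the class's median, with an allowance of 1.9 kcal/mol, as an estimate of the barrier at B3LYP-D3(BJ)/def2-SVP: among the steps counted the allowance covered eight of ten or more. This step's own barriers, 29.9 kcal/mol at B3LYP/def2-SVP and 21.1 kcal/mol at B3LYP-D3(BJ)/def2-SVP, differ by 8.8 kcal/mol; once the median is added the distance is 1.2 kcal/mol (the sum: 19.9 kcal/mol): within the allowance. This step is itself among the 296 steps counted.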